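I start with what is drawn. The reactant is `C[C:5]1=[C:7](O)[C:2](=[O:6])[CH2:8]N1`. It is a ring of five atoms. C5 carries a methyl group and the ring nitrogen. C7 carries a hydroxyl group and sits between C5 and C2. C2 is the carbonyl carbon, with O6 on it. C8 is a methylene group, joined to C2 on one side and to the nitrogen on the other.

The product is `C[C:5]1([C:7](O)=[C:2]=[O:6])N[CH2:8]1`. Now I go through the bonds. C8-C2 breaks. C8-C5 forms. C7-C5 drops to a single bond. C7-C2 rises to a double bond. The nitrogen keeps both its neighbours, C5 and C8, so a ring of three atoms closes. C2 leaves the ring and ends up doubly bonded to both C7 and O6. The reacting atoms C8, C2, C7 and C5 form a ring of four atoms at the transition state.

What would one expect from this alone? The forecaster reasoned that the reactant is a comfortable conjugated ring and that the product gives this conjugation up for a small ring and a ketene side chain. It reasoned that the step should therefore be strongly uphill, so the transition state should be late. The forecaster pictured the methylene carbon bridging its old and its new partner in a single transition state. It argued that the nitrogen would keep the migrating carbon tethered close to its goal, so no intermediate and no second stage should appear. The forecaster thought the cost would have to be paid before any gain, so the old bond should give way before the new one closes. The forecaster assumed that the uphill energy and the cost of a carbon shift would set the barrier.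

Now I need conventions. For the energies, the level is B3LYP-D3(BJ)/def2-SVP in the gas phase and the energies are given in electronic energy, unless something else is named; a barrier is counted from the minimum at the reactant end of the path. For the bonds, the bond orders are of Wiberg's kind, in the IAO basis and the charges are IAO charges.

I walk the path from the reactant end and watch the methylene carbon between its two partners. 23% into the stretch of the path in which the bonds change, the electronic energy at B3LYP-D3(BJ)/def2-SVP in the gas phase stands at 58.7 kcal/mol above the minimum at the reactant end of the path; C8-C5 is 2.15 Å long (bond order 0.04), C8-C2 is 1.95 Å long (0.72).

Next question: where is the top? The transition state lies at 65% of the stretch of the path in which the bonds change. On its position: the blind forecast that the transition state would be late holds: judged by how far the bond changes have come, the transition state is late.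

How high is it? The calculation gives an 89.9 kcal/mol barrier in electronic energy above the minimum at the reactant end of the path at B3LYP-D3(BJ)/def2-SVP in the gas phase. Beside it, the calculation gives an 89.3 kcal/mol barrier in electronic energy above the minimum at the reactant end of the path at ωB97M-V/def2-TZVP//B3LYP-D3(BJ)/def2-SVP in the gas phase. On the height: the blind forecast of 55.0 kcal/mol for the barrier in electronic energy above the minimum at the reactant end of the path at B3LYP-D3(BJ)/def2-SVP in the gas phase came out 34.9 kcal/mol too low.

Now the sequence of the two bonds at C8. I look at each midpoint. C8-C2 reaches half of its change at 46% of the stretch of the path in which the bonds change. C8-C5 reaches half of its change at 64% of that stretch. On the sequence: the blind forecast that C8-C2 would change before C8-C5 along the path has the numbers leaning in its favour: they put C8-C2 ahead, though not by enough on every measure for a firm call.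

Does the path pause anywhere? On its shape: the forecast that the path would run in one stage holds: along the path the bonds change in one stage.

I finish at the product end and look at C8 once again. 98% into the stretch of the path in which the bonds change, the electronic energy at B3LYP-D3(BJ)/def2-SVP in the gas phase stands at 70.5 kcal/mol above the minimum at the reactant end of the path; C8-C5 is 1.59 Å long (bond order 0.90), C8-C2 is 2.50 Å long (0.04).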